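The forecaster thought of cost as soon as it saw the two structures. I follow that thought, then I check it.

I start with what is drawn. The reactant is `N/[C:7](O)=[C:6](\N)C[C:3](=O)[NH2:2]`. The product is `N[C:7](O)([C:6]1(N)C[C:3]1=O)[NH2:2]`. C6 and C7 share a double bond. C7 carries an amino group and a hydroxyl group. C6 carries an amino group and a methylene link to C3. C3 is the carbonyl carbon of a primary amide, and N2 is its nitrogen. Three things must happen. C3-C6 forms, which closes a three-membered ring. C7-N2 forms. C3-N2 breaks. The four atoms C3, C6, C7 and N2 make up the reacting ring. I commit to that map and move on.

Now the forecast. The forecaster reasoned that the reactant gives up a stabilized amide and a conjugated double bond. It reasoned that the product would pay for a small-ring ketone and for a saturated C7 holding three heteroatoms. The forecaster judged the amide nitrogen a poor leaving group. It mistakenly pictured N2 being carried from one corner of the triangle to another, a path it thought awkward; in fact N2 moves from C3 to C7, which lies outside the three-membered ring. The forecaster held that the amino and hydroxyl groups would help, but it thought that they could not make up for the losses. On the barrier it therefore expected a costly step.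

On the look of the saddle point the forecaster reasoned from the energies of the two ends. It expected the product to lie above the reactant, so it expected a late transition state that should look like the product. The forecaster thought that C3-N2 would be largely broken there, stretched to the distance of a weakly held nitrogen. It expected C7-N2 to be still longer than its final value, since it thought that this bond would form last as positive character builds on C7.

That is the forecast. Now the calculation, geometry before energy. At the saddle point the calculation gives lengths of 1.81 Å for C3-C6 and 1.58 Å for C7-N2 and 1.59 Å for C3-N2 at the transition state. For reference, it gives C3-N2 at 1.37 Å at the reactant end of the path. It also gives C7-N2 at 1.45 Å at the product end of the path. I note the two nitrogen distances side by side: C7-N2 at the transition state, 1.58 Å, and C3-N2, 1.59 Å, are about the same.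

How far has each bond changed? One convention is needed: by bond order is meant the Wiberg bond order in the IAO basis, by charge the IAO charge, at B3LYP-D3(BJ)/def2-SVP. According to the calculation, C7-N2 has covered 77% of the way to its product bond order at the transition state. Next, C3-C6 has covered 54% of the way to its product bond order, and C3-N2 has covered 39% of the way to its product bond order. Averaged, the three forming and breaking bonds have made 57% of their change in bond order on average. On the sequence, along the path C3-C6 lags behind C7-N2, and along the path C3-N2 lags behind C7-N2. The forecaster's guess that C7-N2 would form last does not hold. On the form of the path, the path runs in two stages through a single transition state, with no minimum between them.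

Now I need energies. The convention is this: barriers are counted from the minimum at the reactant end of the path; unless something else is named they are given in electronic energy, in the gas phase, at ωB97M-V/def2-TZVP//B3LYP-D3(BJ)/def2-SVP. For the climb the calculation gives a barrier of 62.8 kcal/mol in electronic energy above the minimum at the reactant end of the path at ωB97M-V/def2-TZVP//B3LYP-D3(BJ)/def2-SVP in the gas phase. For the balance of the two ends it gives a reaction energy of 39.5 kcal/mol in electronic energy between the minima at the two ends of the path at ωB97M-V/def2-TZVP//B3LYP-D3(BJ)/def2-SVP in the gas phase.

I go through the guesses one by one. On the height of the climb: the blind forecast of 45.0 kcal/mol for the barrier in electronic energy above the minimum at the reactant end of the path at ωB97M-V/def2-TZVP//B3LYP-D3(BJ)/def2-SVP in the gas phase came out 17.8 kcal/mol too low. On the arriving nitrogen: the blind forecast of 2.05 Å for C7-N2 at the transition state came out 0.47 Å too long. On the departing nitrogen: the forecast of 1.95 Å for C3-N2 came out 0.36 Å too long. On the place of the saddle point along the path: the blind forecast that the transition state would be late does not hold: this is a central transition state.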